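`O=C(C(F)(F)F)[C:2](C(=O)C(F)(F)F)=[S+:1][O-:5].FC(F)(F)[C:7]#[CH:6]`

The ring in which the bonds change has five atoms, S1, C2, C7, C6 and O5, and it is closed in the reaction as drawn: `O=C(C(F)(F)F)[C:2](C(=O)C(F)(F)F)=[S+:1][O-:5].FC(F)(F)[C:7]#[CH:6]>>O=C(C(F)(F)F)[C:2]1(C(=O)C(F)(F)F)[S:1][O:5][CH:6]=[C:7]1C(F)(F)F`. As drawn, from left to right, this step is a 1,3-dipolar cycloaddition of a sulfine (a thiocarbonyl oxide) to an alkyne. Partner A is `O=C([C:2](=[S+:1][O-:5])C(=O)C(F)(F)F)C(F)(F)F`, which bears S1, C2 and O5, and partner B is `[CH:6]#[C:7]C(F)(F)F`, which bears C6 and C7. In partner A, C2 bears two carbonyl groups, each capped by a trifluoromethyl group; S1 carries a formal positive charge and O5 a formal negative charge. In partner B, C7 bears a trifluoromethyl group and C6 a hydrogen. Two bonds form, C2-C7 and O5-C6, and C2-S1 drops to a single bond. C7-C6 is drawn triple in partner B and double in the product.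

How long are the two new bonds at the saddle point? The optimised structure has lengths of 2.37 Å for C2-C7 and 1.96 Å for O5-C6 at the transition state. Bond orders are Wiberg bond orders in the IAO basis and charges are IAO charges, at B3LYP-D3(BJ)/def2-SVP. How far has each new bond come? The calculation finds a bond order of 0.26 for C2-C7 at the transition state, and the bond order of O5-C6 at the transition state, 0.40, is larger than that of C2-C7, 0.26. In terms of progress, C2-C7 stands at 26% of its change in bond order at the transition state, and O5-C6 stands at 34% of its change in bond order. On average the two forming bonds stand at 30% of their change in bond order, with a synchronicity of 0.87 at the transition state. The other ring bonds show a bond order of 1.28 for C2-S1 at the transition state, a bond order of 2.42 for C7-C6 and a bond order of 1.19 for S1-O5. Where on the path does this structure lie? This is an early transition state, and the path has a single stage.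

Which partner gives electrons? Partner B has given up 0.06 e of charge at the transition state, and partner A has taken up 0.06 e of charge at the transition state.

How high is the climb? Here the level is ωB97X-D/def2-SVP//B3LYP-D3(BJ)/def2-SVP in the gas phase, energies are told in electronic energy and a barrier is measured from the complex of the two partners, save where something else is named. The calculation gives a 23.5 kcal/mol barrier at ωB97X-D/def2-SVP//B3LYP-D3(BJ)/def2-SVP in the gas phase, in electronic energy, above the complex of the two partners. What does it cost to bend each partner into shape? The 11.6 kcal/mol of electronic energy to distort partner A, the 12.4 kcal/mol of electronic energy to distort partner B and the electronic interaction energy of -13.5 kcal/mol between them add up to the barrier of 10.5 kcal/mol in electronic energy above the separated molecules at B3LYP-D3(BJ)/def2-SVP in the gas phase. Where does the step end? The path closes with a -69.1 kcal/mol reaction energy at ωB97X-D/def2-SVP//B3LYP-D3(BJ)/def2-SVP in the gas phase, in electronic energy, between the minima at the two ends of the path. A basis as small as def2-SVP describes oxidised sulfur poorly. On the same geometries the more reliable ωB97M-V/def2-TZVP gives this step a barrier of 27.9 kcal/mol above the complex of the two partners and a reaction energy of -54.6 kcal/mol.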